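`C1CC1[C:4]([CH:7]=[CH2:5])=[CH2:8].C[N:9]=[O:1]`

Two bonds have to be made here, C5-N9 and C8-O1, and no bond of the drawn structures breaks outright. The four-carbon partner is `C1CC1[C:4]([CH:7]=[CH2:5])=[CH2:8]`. Its two double bonds run from C5 to C7 and from C4 to C8, and C4 also carries a cyclopropyl ring. The other partner is `C[N:9]=[O:1]`, a methyl group on a nitrogen-oxygen double bond. C5-C7 drops to a single bond, and C4-C8 drops to a single bond as well. C7-C4 rises to a double bond, and N9-O1 drops to a single bond. What comes out is `C[N:9]1[CH2:5][CH:7]=[C:4](C2CC2)[CH2:8][O:1]1`, a ring of six atoms as drawn, with nitrogen and oxygen side by side and the cyclopropyl group still on C4.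

At the saddle point the reacting atoms form a ring of six atoms, and the approach is endo. That saddle point and the minima on both sides of it were optimised at B3LYP-D3(BJ)/def2-SVP in the gas phase. Every other level named below is a single point on those same structures.

For somebody who wants to use a barrier from a paper, the questions are plain ones. How high is the barrier at the level that found the geometries? What does each of the other levels make of it? How much energy is set free at each level?

A word on conventions is needed before any energy: unless something else is named, an energy here is an electronic energy at B3LYP-D3(BJ)/def2-SVP in the gas phase, and a barrier is counted from the separated molecules. For the barrier, with the saddle point and the minima on both sides kept as optimised at B3LYP-D3(BJ)/def2-SVP, the barrier in electronic energy above the separated molecules in the gas phase comes to 4.8 kcal/mol at B3LYP-D3(BJ)/def2-SVP, 10.8 kcal/mol at B3LYP/6-31G(d), 11.8 kcal/mol at M06-2X/6-311+G(d,p), 9.9 kcal/mol at M06-2X/6-31G(d), 10.1 kcal/mol at ωB97X-D/def2-SVP and 13.6 kcal/mol at ωB97X-D/def2-TZVP.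

The reaction energies come next, level by level. The geometry's own level yields a reaction energy of -37.7 kcal/mol in electronic energy between the separate, relaxed molecules of the two sides at B3LYP-D3(BJ)/def2-SVP in the gas phase. Next stands a reaction energy of -32.4 kcal/mol in electronic energy between the separate, relaxed molecules of the two sides at B3LYP/6-31G(d)//B3LYP-D3(BJ)/def2-SVP in the gas phase. After that the calculation has a reaction energy of -42.5 kcal/mol in electronic energy between the separate, relaxed molecules of the two sides at M06-2X/6-31G(d)//B3LYP-D3(BJ)/def2-SVP in the gas phase. Then there is a reaction energy of -38.5 kcal/mol in electronic energy between the separate, relaxed molecules of the two sides at M06-2X/6-311+G(d,p)//B3LYP-D3(BJ)/def2-SVP in the gas phase. The fifth entry is a reaction energy of -42.3 kcal/mol in electronic energy between the separate, relaxed molecules of the two sides at ωB97X-D/def2-SVP//B3LYP-D3(BJ)/def2-SVP in the gas phase. The series closes with a reaction energy of -35.2 kcal/mol in electronic energy between the separate, relaxed molecules of the two sides at ωB97X-D/def2-TZVP//B3LYP-D3(BJ)/def2-SVP in the gas phase.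

Now the shifts in the barrier, in the same order of levels. Set against B3LYP-D3(BJ)/def2-SVP, B3LYP/6-31G(d)//B3LYP-D3(BJ)/def2-SVP raises the barrier, counted from the separated molecules, by 6.0 kcal/mol, both in electronic energy in the gas phase. Set against B3LYP-D3(BJ)/def2-SVP, M06-2X/6-31G(d)//B3LYP-D3(BJ)/def2-SVP raises the barrier, counted from the separated molecules, by 5.1 kcal/mol, both in electronic energy in the gas phase. Set against B3LYP-D3(BJ)/def2-SVP, M06-2X/6-311+G(d,p)//B3LYP-D3(BJ)/def2-SVP raises the barrier, counted from the separated molecules, by 7.0 kcal/mol, both in electronic energy in the gas phase. Set against B3LYP-D3(BJ)/def2-SVP, ωB97X-D/def2-SVP//B3LYP-D3(BJ)/def2-SVP raises the barrier, counted from the separated molecules, by 5.3 kcal/mol, both in electronic energy in the gas phase. Set against B3LYP-D3(BJ)/def2-SVP, ωB97X-D/def2-TZVP//B3LYP-D3(BJ)/def2-SVP raises the barrier, counted from the separated molecules, by 8.8 kcal/mol, both in electronic energy in the gas phase.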